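The nitrile oxide `FC(F)(F)[C:9]#[N+:5][O-:1]` bears a trifluoromethyl group on its carbon C9, and the imine `C/[CH:4]=[N:8]/c1ccc(Cl)cc1` bears a methyl group and a hydrogen on its carbon C4 and a para-chlorophenyl group on its nitrogen N8; the product is `C[C@@H:4]1[O:1][N:5]=[C:9](C(F)(F)F)[N:8]1c1ccc(Cl)cc1`. The step drawn here, read from left to right, is a 1,3-dipolar cycloaddition of a nitrile oxide to an imine. In the nitrile oxide, C9 is joined to N5 by a triple bond, N5 carries a formal positive charge, and the terminal oxygen O1 carries a formal negative charge. The imine is a neutral molecule with a double bond between C4 and N8. Two new bonds stand on the product side: C9-N8 forms between the nitrile oxide carbon and the imine nitrogen, and O1-C4 forms between the nitrile oxide oxygen and the imine carbon. No connection between atoms breaks. N8-C4 drops to a single bond, and C9-N5 is drawn as a double bond in the product. The product is a neutral molecule with a five-membered ring made up of C4, O1, N5, C9 and N8. O1, terminal in the nitrile oxide, bridges N5 and C4 in the product. C9 has two neighbours in the nitrile oxide and three in the product. N8 is bonded to three carbons in the product, one of them in the aryl ring. C4 carries four different substituents in the product and is drawn with one defined configuration. By reaction energy is meant the difference between the separate, relaxed molecules of the two sides; one set of geometries, optimised at B3LYP-D3(BJ)/def2-SVP, serves both levels; the energies are electronic, in the gas phase. At B3LYP/def2-SVP this step's reaction energy is -34.6 kcal/mol; at B3LYP-D3(BJ)/def2-SVP it is -42.7 kcal/mol; the shift is -8.1 kcal/mol. For this class (74 counted steps), the median shift is -7.3 kcal/mol, with eight of ten between -8.3 kcal/mol and -5.7 kcal/mol; among those counted, this step lies inside that span. Given a further step of the class, take 7.3 kcal/mol off the value at B3LYP/def2-SVP, and the result estimates that step's reaction energy at B3LYP-D3(BJ)/def2-SVP, usually to within 1.6 kcal/mol, as far as that span reaches from the median; such a margin covers the move from one level to the other and says nothing of the error left at the second. On this step: -34.6 kcal/mol less 7.3 kcal/mol gives -41.9 kcal/mol, against -42.7 kcal/mol at B3LYP-D3(BJ)/def2-SVP; the difference, 0.8 kcal/mol, is inside the margin.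

How often such an estimate holds was counted on some computed cases of the class; for further cases it may hold less often.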